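`C[S:6][O:7][CH2:9][C:3]#[C:5]c1ccoc1`

How high is the barrier of this step, and how does the number depend on what is counted? In the reactant a methyl group is bonded to S6, O7 links S6 to the methylene carbon C9, C9 is bonded to the alkyne carbon C3, and the alkyne carbon C5 carries a furan ring. The step as drawn is `C[S:6][O:7][CH2:9][C:3]#[C:5]c1ccoc1>>C[S@@:6](=[O:7])[C:5](c1ccoc1)=[C:3]=[CH2:9]`. C5-S6 forms and C9-O7 breaks. In the product S6 is a sulfoxide sulfur bonded to C5, and C9, C3 and C5 make up the allene. At the transition state the reacting atoms form a ring of five atoms.

The step drawn here, read from left to right, is a [2,3]-sigmatropic rearrangement of a propargylic sulfenate to an allenyl sulfoxide.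

The forecaster reasoned that the O7-C9 bond would be weak and that the soft sulfur would attack C5 readily. It argued that the furan ring should stabilise the developing bond at C5. Bending the linear alkyne should cost some energy, the forecaster thought, and it still expected an easy step. The forecaster reasoned that the new sulfur-oxygen bond would be far stronger than the single bond it replaces. It judged that this gain should outweigh the cost of making an allene from an alkyne, and it expected a strongly downhill step.

Unless something else is named, barriers are counted from the reactant at its lowest located minimum and given in electronic energy, in the gas phase, at ωB97M-V/def2-TZVP//B3LYP-D3(BJ)/def2-SVP. The saddle point stands at a 23.5 kcal/mol barrier above the reactant at its lowest located minimum, in electronic energy at ωB97M-V/def2-TZVP//B3LYP-D3(BJ)/def2-SVP in the gas phase. The blind forecast of 20.0 kcal/mol for the barrier in electronic energy above the reactant at its lowest located minimum at ωB97M-V/def2-TZVP//B3LYP-D3(BJ)/def2-SVP in the gas phase came out 3.5 kcal/mol too low.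

The next question is how that number depends on the kind of energy. Zero-point energy is the vibrational energy that a molecule keeps even at absolute zero. With that term the step has a 21.8 kcal/mol barrier above the reactant at its lowest located minimum, in electronic energy with zero-point energy at ωB97M-V/def2-TZVP//B3LYP-D3(BJ)/def2-SVP in the gas phase. Enthalpy gives a 21.4 kcal/mol barrier above the reactant at its lowest located minimum, in enthalpy at ωB97M-V/def2-TZVP//B3LYP-D3(BJ)/def2-SVP in the gas phase. Free energy brings a 24.0 kcal/mol barrier above the reactant at its lowest located minimum, in free energy (harmonic, 1 atm) at ωB97M-V/def2-TZVP//B3LYP-D3(BJ)/def2-SVP in the gas phase. The treatment of low modes leads to a 22.8 kcal/mol barrier above the reactant at its lowest located minimum, in free energy (low modes after Grimme, 1 atm) at ωB97M-V/def2-TZVP//B3LYP-D3(BJ)/def2-SVP in the gas phase. Moving the standard state gives a 24.0 kcal/mol barrier above the reactant at its lowest located minimum, in free energy (harmonic, 1 M) at ωB97M-V/def2-TZVP//B3LYP-D3(BJ)/def2-SVP in the gas phase. The same move with the treated low modes gives a 22.8 kcal/mol barrier above the reactant at its lowest located minimum, in free energy (low modes after Grimme, 1 M) at ωB97M-V/def2-TZVP//B3LYP-D3(BJ)/def2-SVP in the gas phase.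

The minimum at the reactant end of the path is a starting point of its own, and from it the count comes to a 23.5 kcal/mol barrier above the minimum at the reactant end of the path, in electronic energy at ωB97M-V/def2-TZVP//B3LYP-D3(BJ)/def2-SVP in the gas phase.

That leaves the place where the step leads. The path closes with a reaction energy of 8.5 kcal/mol between the minima at the two ends of the path, in electronic energy at B3LYP-D3(BJ)/def2-SVP in the gas phase. The step shows a reaction energy of -1.0 kcal/mol between the minima at the two ends of the path, in electronic energy at ωB97M-V/def2-TZVP//B3LYP-D3(BJ)/def2-SVP in the gas phase. The calculation reports a reaction energy of -2.2 kcal/mol between the reactant and the product, each at its lowest located minimum, in electronic energy at ωB97M-V/def2-TZVP//B3LYP-D3(BJ)/def2-SVP in the gas phase. The blind forecast of -16.0 kcal/mol for the reaction energy in electronic energy between the reactant and the product, each at its lowest located minimum at ωB97M-V/def2-TZVP//B3LYP-D3(BJ)/def2-SVP in the gas phase came out 13.8 kcal/mol too low.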